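Start with what you can read off the drawing, before any number: `C[C:8](=O)[O:5]/[CH:6]=[CH:1]\[CH:4]=[N:9]\c1ccncc1>>C[C:8](=O)[N:9](c1ccncc1)/[CH:4]=[CH:1]\[CH:6]=[O:5]`. What sits on the reacting atoms? On the left, O5 carries the acetyl group through its carbonyl carbon, C8, and O5 also sits on C6. From C6 a chain runs on: C6 is double-bonded to C1, C1 is joined to C4, and C4 is double-bonded to N9. N9 carries the pyridine ring. On the right, the acetyl group sits on N9, and O5 ends as a carbonyl oxygen on C6.

So what must change? N9-C8 forms and O5-C8 breaks. As drawn, from left to right, this step is a 1,5-shift of an acyl group from oxygen to nitrogen. Now walk along the chain, and you see the drawn bonds shift with it. C6-O5 rises to a double bond, and so does C4-C1. N9-C4 drops to a single bond, and so does C1-C6.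

That leaves you with three questions. How high is the saddle point between these two structures? What happens to that height when you keep the geometries and change the level of theory? And where does the step end, relative to where it began?

Let us fix our terms. Unless something else is named, an energy here is an electronic energy at ωB97M-V/def2-TZVP on geometries from B3LYP-D3(BJ)/def2-SVP in the gas phase, and a barrier is counted from the reactant at its lowest located minimum.

How high, then? The saddle point of this acyl shift stands at a barrier of 16.9 kcal/mol in electronic energy above the reactant at its lowest located minimum at ωB97M-V/def2-TZVP//B3LYP-D3(BJ)/def2-SVP in the gas phase.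

Is that the only figure you can quote for this saddle point? Here are the figures side by side. On the geometries optimised at B3LYP-D3(BJ)/def2-SVP, the saddle point's and those of the minima on both sides, the barrier in electronic energy above the reactant at its lowest located minimum in the gas phase comes to 13.7 kcal/mol at B3LYP-D3(BJ)/def2-SVP, 19.1 kcal/mol at B3LYP/6-31G(d), 14.5 kcal/mol at B3LYP-D3(BJ)/6-31G(d), 13.1 kcal/mol at PBE0-D3(BJ)/def2-SVP and 16.9 kcal/mol at ωB97M-V/def2-TZVP.

Now measure each one against the level that produced the geometries. Set against B3LYP-D3(BJ)/def2-SVP, B3LYP/6-31G(d)//B3LYP-D3(BJ)/def2-SVP raises the barrier, counted from the reactant at its lowest located minimum, by 5.4 kcal/mol, both in electronic energy in the gas phase. Take the next one. Set against B3LYP-D3(BJ)/def2-SVP, B3LYP-D3(BJ)/6-31G(d)//B3LYP-D3(BJ)/def2-SVP moves the barrier, counted from the reactant at its lowest located minimum, by 0.8 kcal/mol, which counts as about the same, both in electronic energy in the gas phase. And the third? Set against B3LYP-D3(BJ)/def2-SVP, PBE0-D3(BJ)/def2-SVP//B3LYP-D3(BJ)/def2-SVP moves the barrier, counted from the reactant at its lowest located minimum, by 0.6 kcal/mol, which counts as about the same, both in electronic energy in the gas phase.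

Where does the step lead? The step has a -4.1 kcal/mol reaction energy in electronic energy between the minima at the two ends of the path at B3LYP-D3(BJ)/def2-SVP in the gas phase. It also has a -2.9 kcal/mol reaction energy in electronic energy between the minima at the two ends of the path at ωB97M-V/def2-TZVP//B3LYP-D3(BJ)/def2-SVP in the gas phase.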